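Bonds to make in `[F:4][C:7][F:1].CC(C)(c1cccc(F)c1)[C:3]#[CH:5]>>CC(C)(c1cccc(F)c1)[C:3]1=[CH:5][C@@:7]1([F:4])[F:1]`: C7-C5 forms and C7-C3 forms, and no bond breaks outright as drawn.

As drawn, from left to right, this step is an addition of a singlet carbene to an alkyne (a cyclopropene forms).

The carbene, `[F:4][C:7][F:1]`, is a single carbon, C7, holding F4 and F1 and nothing else; it has two bonds as drawn and no formal charge. The alkyne, `CC(C)(c1cccc(F)c1)[C:3]#[CH:5]`, is terminal: C5 carries one hydrogen and is triple-bonded to C3. C3 is attached to an unlabelled carbon that bears two methyl groups and an aryl ring, and that ring is a benzene ring with one fluorine meta to the point of attachment. Note to self: C7 is the one atom that both new bonds share, so both alkyne carbons are tied to it in the product. In that product, `CC(C)(c1cccc(F)c1)[C:3]1=[CH:5][C@@:7]1([F:4])[F:1]`, C3, C5 and C7 make a three-membered ring. C5-C3 is drawn triple in the alkyne and double in the product, and it is the one double bond of that ring. On the ring, C7 carries the two fluorines, C5 its hydrogen, and C3 the unlabelled carbon with its methyl groups and aryl ring. The fluorine on the aryl ring is a separate atom from F4 and F1 and has no label; one carbon stands between C3 and the aryl ring.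

The structures are the gas-phase ones throughout, and a solvent model is laid on them in single-point calculations; the zero of every barrier is the separated molecules; the barriers told here are electronic energies, all at B3LYP-D3(BJ)/def2-SVP. This step has a barrier of 5.7 kcal/mol in the gas phase and one of 6.9 kcal/mol in a conductor-like polarizable continuum model of acetonitrile; that makes a shift of +1.2 kcal/mol. With 101 steps of this class counted, the shift of the barrier has +1.3 kcal/mol as its median and +0.9 kcal/mol to +1.7 kcal/mol as the span of eight in ten; this step is one of the counted; it lies within that span. As for a further step of this class, the estimate of the barrier in the conductor-like model of acetonitrile is the value in the gas phase plus 1.3 kcal/mol, in most cases within 0.4 kcal/mol, the farthest that the span runs from its median; the margin speaks of the shift alone and leaves open whether the continuum model is right. On the present step 5.7 kcal/mol plus 1.3 kcal/mol comes out at 7.0 kcal/mol; the calculation in the conductor-like model of acetonitrile gives 6.9 kcal/mol, a distance of 0.1 kcal/mol, inside the margin; the barrier in the gas phase, left as it is, lies 1.2 kcal/mol from the value computed in the conductor-like model of acetonitrile.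

How often such an estimate holds was counted on some computed cases of the class; for further cases it may hold less often.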